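Question: what happens along the step `C/[N+:8]([O-:2])=[CH:9]/c1cccc(Cl)c1.C/[CH:3]=[CH:6]/C=O>>C[N:8]1[O:2][C@H:3](C)[C@@H:6](C=O)[C@@H:9]1c1cccc(Cl)c1`, and how high is its barrier?

Answer: two bonds have to be made, C9-C6 and O2-C3, and no bond is drawn as breaking outright. C9-N8 drops to a single bond, and C6-C3 drops to a single bond. N8-O2 is drawn as a single bond on both sides of the arrow.

The step drawn here, read from left to right, is a 1,3-dipolar cycloaddition of a nitrone to an alkene.

On the left, N8 bears a methyl group and a formal positive charge, O2 bears a formal negative charge, and C9 carries one hydrogen and a phenyl ring with chlorine at the meta position. In the second partner, C3 bears a methyl group and C6 bears the formyl group. O2 and C9 are thus the two ends of a three-atom unit with N8 between them, and C3 and C6 are the two carbons of the alkene. In the drawn product O2 is joined to C3 and C9 to C6. That product holds a ring of five atoms, N8, O2, C3, C6 and C9, and the methyl group on N8, the methyl group on C3, the formyl group on C6 and the aryl ring on C9 stand on it as substituents.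

Here the level is B3LYP-D3(BJ)/def2-SVP in the gas phase, energies are told in electronic energy and a barrier is measured from the complex of the two partners, save where something else is named. The bond orders are of Wiberg's kind, in the IAO basis and the charges are IAO charges.

The atoms to watch are O2 and C3 on one side of the forming ring, C9 and C6 on the other. In the calculation, the point at 27% of the stretch of the path in which the bonds change has an electronic energy at B3LYP-D3(BJ)/def2-SVP in the gas phase of 10.3 kcal/mol above the complex of the two partners, with 2.59 Å for C9-C6 (bond order 0.10), 2.13 Å for O2-C3 (0.22).

The optimised transition state is endo, with the formyl group as the reference group on the alkene, and s-cis, the oxygen of the carbonyl group on C6 standing on the same side of its bond to C6 as the double bond C6-C3. Its reacting atoms form a ring of five atoms.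

Where does the transition state lie? The transition state lies at 54% of the stretch of the path in which the bonds change.

How high does that saddle point stand? The calculation gives a 15.8 kcal/mol barrier in electronic energy above the complex of the two partners at B3LYP-D3(BJ)/def2-SVP in the gas phase. Beside it stands a 16.1 kcal/mol barrier in electronic energy above the complex of the two partners at ωB97M-V/def2-TZVP//B3LYP-D3(BJ)/def2-SVP in the gas phase.

How far have the bond changes come there? Judged by how far the bond changes have come at the transition state, 45% on average (under 40% early, over 60% late), the transition state is central; the per cent of the stretch says where it lies on the way, which is another measure. The path runs in one stage.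

C9-C6 and O2-C3 are the two bonds to read once more. Next, the point at 98% of the stretch of the path in which the bonds change has an electronic energy at B3LYP-D3(BJ)/def2-SVP in the gas phase of 2.7 kcal/mol below the complex of the two partners, with 1.71 Å for C9-C6 (bond order 0.84), 1.47 Å for O2-C3 (0.89). The point at 98% of that stretch is not the path's end: its energy stands 5.7 kcal/mol above the minimum at the product end of the path. The step has a -8.4 kcal/mol reaction energy in electronic energy between the minima at the two ends of the path at B3LYP-D3(BJ)/def2-SVP in the gas phase. B3LYP-D3(BJ)/def2-SVP puts this step's reaction energy too high: on the same geometries ωB97M-V/def2-TZVP gives -19.1 kcal/mol.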